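`COC(=O)CC[N+:7]([B-:3](F)(F)[CH2:2][CH:5]=[CH2:9])=[CH2:6]`

Boron B3 carries two fluorine atoms and an allyl group, and the nitrogen N7 bonded to it bears a two-carbon chain ending in the methyl ester group and is double-bonded to the methylene carbon C6: `COC(=O)CC[N+:7]([B-:3](F)(F)[CH2:2][CH:5]=[CH2:9])=[CH2:6]>>COC(=O)CC[N:7]([B:3](F)F)[CH2:6][CH2:9][CH:5]=[CH2:2]`. As drawn, from left to right, this step is a transfer of the allyl group from boron to the imine carbon within the adduct of an allylborane with an imine, over a ring of six, giving an aminoborane. The reactant is one neutral molecule with a formal negative charge on B3 and a formal positive charge on N7; B3 has four neighbours and N7 has three. Its allyl group is attached to boron through the methylene carbon C2, which is joined to the methine carbon C5, and C5 is double-bonded to the terminal methylene carbon C9. C2, C6 and C9 each bear two hydrogens, and C5 bears one. Two methylene carbons separate N7 from the carbonyl carbon of the ester group. The product is again one neutral molecule, with no formal charge on any atom, and B3 and N7 each have three neighbours. In it, C6, C9, C5 and C2 make up one unbranched chain on N7, with a double bond at its free end. The new bond is C9-C6, joining two methylene carbons, and C2-B3 is lost, which leaves boron with no bond to carbon. C5-C2 rises to a double bond. C9-C5 drops to a single bond, and N7-C6 drops to a single bond as well. Both reaction energies are taken between the reactant and the product, each at its lowest located minimum, the reactant side's energy being taken off the product side's; geometries, harmonic frequencies and energies are all computed at B3LYP-D3(BJ)/def2-SVP in the gas phase; the class is one in which one molecule becomes another. For this step the calculation gives a reaction energy of -24.0 kcal/mol in electronic energy and of -21.8 kcal/mol with zero-point energy: its correction is +2.2 kcal/mol. Every vibration keeps some energy even at absolute zero, its zero-point energy, and the correction is the change of that energy; no molecule is gained or lost here, so the correction reflects stiffer or softer vibrations, not more or fewer of them. Over all 17,607 computed steps in which one molecule becomes another, whatever their class, none larger than 26 non-hydrogen atoms, the median of the corrections is 0.0 kcal/mol and four in five fall between -0.9 kcal/mol and +1.9 kcal/mol; so the rule by the count of molecules reads, for a step of no known class: its electronic reaction energy unchanged, with 1.9 kcal/mol as the margin. +1.8 kcal/mol is the median correction of 192 counted steps of this one class; four in five of them lie from +1.5 kcal/mol to +2.1 kcal/mol; the step told here stands over that range. Knowing the class sharpens the estimate: add 1.8 kcal/mol to the electronic reaction energy of a further step to reach the one with zero-point energy, margin 0.3 kcal/mol, and at least four in five of the counted corrections lie that near the median; it is the correction's spread that the margin measures: how accurate the reaction energy is at this level is another matter. Worked on this step, the rule by the count of molecules keeps -24.0 kcal/mol; the calculation has -21.8 kcal/mol; the two lie 2.2 kcal/mol apart, outside the count's margin of 1.9 kcal/mol. With the class's median instead, -24.0 kcal/mol plus 1.8 kcal/mol makes -22.2 kcal/mol, 0.4 kcal/mol away from the computed -21.8 kcal/mol, outside the class's margin of 0.3 kcal/mol; the nearer estimate is the class's.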